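Student: When the group on the aldehyde carbon changes in this ring-forming reaction, what changes along with the barrier?

Tutor: Which single quantity, of those we can follow from member to member, goes with the barrier in these four reactions? We will start from what is drawn and then take the candidates one at a time, asking the same plain question of each.

Here is the acetoxymethyl member: `C[C:9]1=[CH:5][CH:6]=[CH:1]C1.CC(=O)OC[CH:8]=[O:3]>>CC(=O)OC[C@@H:8]1[C@:9]2(C)C[C@@H:1]([CH:6]=[CH:5]2)[O:3]1`. On the left stands the diene `C[C:9]1=[CH:5][CH:6]=[CH:1]C1`, a five-membered ring in which C9 carries the methyl group and is double-bonded to C5, while C6 is double-bonded to C1. Beside it stands the aldehyde `CC(=O)OC[CH:8]=[O:3]`, whose carbon C8 is double-bonded to O3. Two bonds form, C9-C8 and C1-O3, so the carbon of the aldehyde goes to the methyl-bearing end of the diene and its oxygen goes to the opposite end. Now read the drawn product: C5-C6 rises to a double bond, C9-C5 drops to a single bond, C6-C1 drops to a single bond, and C8-O3 drops to a single bond. At the transition state the reacting atoms form a ring of six atoms in every member.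

All four members share that diene and these labels. In each one, C8 takes up the new bond to C9 and O3 takes up the new bond to C1. What varies is the group on C8, bonded directly to a reacting atom. The other three aldehydes are `CCC[CH:8]=[O:3]` for the propyl member, `[O:3]=[CH:8]C(F)F` for the difluoromethyl member and `[O:3]=[CH:8]c1ncco1` for the oxazol-2-yl member. As drawn, they fall into two groups. In the acetoxymethyl, propyl and difluoromethyl members, C8 is bonded to an open-chain carbon with four single bonds: a methylene carrying an ester oxygen, a methylene at the head of a chain of three carbons, and a carbon carrying two fluorine atoms. In the oxazol-2-yl member, C8 is bonded to a carbon of a five-membered ring, the one between the ring oxygen and the ring nitrogen.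

How high is the climb for each? One convention comes with every energy from here on: unless the sentence names something else, read every energy as electronic energy at ωB97M-V/def2-TZVP on geometries from B3LYP-D3(BJ)/def2-SVP in the gas phase and every barrier as measured from the separated molecules. The members are compared by their exo transition states, and the endo ones are left out. The calculation places the four members, in rising order of the barrier in electronic energy above the separated molecules at ωB97M-V/def2-TZVP//B3LYP-D3(BJ)/def2-SVP in the gas phase: the difluoromethyl member, 16.2 kcal/mol; the oxazol-2-yl member, 17.6 kcal/mol; the acetoxymethyl member, 22.0 kcal/mol; the propyl member, 23.5 kcal/mol. The series spans a range of 7.3 kcal/mol between the lowest and the highest value of the barrier in electronic energy above the separated molecules at ωB97M-V/def2-TZVP//B3LYP-D3(BJ)/def2-SVP in the gas phase in the series.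

Our opening question now has something to work on. Take the geometry of the transition state. What do the optimised structures show for the new bond at C8? They line up the members, in rising order of the length of C9-C8 at the transition state: the difluoromethyl member, 2.03 Å, and the propyl member, 2.03 Å, and the acetoxymethyl member, 2.04 Å, about the same; the oxazol-2-yl member, 2.08 Å. The new bond at O3 arranges them, in rising order of the length of C1-O3 at the transition state: the oxazol-2-yl member, 1.93 Å; the propyl member, 2.01 Å, and the acetoxymethyl member, 2.02 Å, about the same; the difluoromethyl member, 2.08 Å. Does the C1-O3 distance go along with the barrier here?

Among the four members, in three of the five pairs that differ in both, the lower barrier in electronic energy above the separated molecules at ωB97M-V/def2-TZVP//B3LYP-D3(BJ)/def2-SVP in the gas phase goes with the longer C1-O3 distance at the transition state, in the other two with the shorter: the two do not go one way together; in one further pair the barrier differs though that distance does not.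

Now a different measure, how far each new bond has come at the transition state; bond orders are Wiberg bond orders in the IAO basis, at B3LYP-D3(BJ)/def2-SVP. Take the new bond at C8. C9-C8 has covered 51% of the way to its product bond order at the transition state of the difluoromethyl member, and C9-C8 has covered 51% of the way to its product bond order at the transition state of the acetoxymethyl member. C9-C8 has covered 50% of the way to its product bond order at the transition state of the oxazol-2-yl member, and C9-C8 has covered 52% of the way to its product bond order at the transition state of the propyl member. The new bond at O3 places the members, in rising order of the share of its change in bond order that C1-O3 has made at the transition state: the difluoromethyl member, 36%, and the acetoxymethyl member, 40%, and the propyl member, 41%, about the same; the oxazol-2-yl member, 48%. The oxazol-2-yl member has one fact of its own: C9-C8 and C1-O3 are about equally far along at the transition state of the oxazol-2-yl member. The transition state is central in all four members.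

One quantity remains, and it compares the two sides of the arrow. Across the four reactions the computed values run, in rising order of the reaction energy in electronic energy between the separate, relaxed molecules of the two sides at ωB97M-V/def2-TZVP//B3LYP-D3(BJ)/def2-SVP in the gas phase: the difluoromethyl member, -18.1 kcal/mol; the oxazol-2-yl member, -13.6 kcal/mol, and the acetoxymethyl member, -12.6 kcal/mol, about the same; the propyl member, -10.4 kcal/mol. Does the reaction energy go along with the barrier here?

Among the four members, in every pair that differs in both, the lower barrier in electronic energy above the separated molecules at ωB97M-V/def2-TZVP//B3LYP-D3(BJ)/def2-SVP in the gas phase goes with the lower reaction energy between the separate, relaxed molecules of the two sides; in one further pair the barrier differs though the reaction energy does not.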